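For the reaction `CO[c:7]1[cH:2][cH:3]o[cH:4]1.FC(F)(F)c1cccc([CH:8]=[O:6])c1>>CO[C:7]1=[CH:2][C@H:3]2O[C@@H:4]1[O:6][C@H:8]2c1cccc(C(F)(F)F)c1`, what is the barrier, and how does its number vary with the level of theory when the geometries stay fixed?

Two bonds have to be made, C3-C8 and C4-O6, and no bond is drawn as broken outright. C3 and C4 are the two carbons attached to the oxygen of the five-membered ring, while C8 and O6 are the carbon and the oxygen of the aldehyde group. C3-C2 drops to a single bond, C7-C4 drops to a single bond, C8-O6 drops to a single bond, and C2-C7 rises to a double bond. C7 keeps its methoxy group, and C8 keeps its aryl ring with the trifluoromethyl group. In the product, C3 and C4 are linked in three ways: through the old ring oxygen, through C2 and C7, and through C8 and O6.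

As drawn, from left to right, this step is a hetero-Diels-Alder reaction of a diene with a heterodienophile.

In the calculation, the reacting atoms form a ring of six atoms at the saddle point, and its shape is endo.

Three things remain open. How high does this saddle point stand? Does that height move when the energy method changes and the structures stay as they are? And where does the step end in energy?

To put a number on the height: unless something else is named, an energy here is an electronic energy at ωB97M-V/def2-TZVP on geometries from B3LYP-D3(BJ)/def2-SVP in the gas phase and a barrier is counted from the separated molecules. The step then has a barrier of 23.4 kcal/mol above the separated molecules, in electronic energy at ωB97M-V/def2-TZVP//B3LYP-D3(BJ)/def2-SVP in the gas phase.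

That is one value for one saddle point. The same structures can go through other methods, and the next question is what each of them returns.

Keeping the structures of the saddle point and of the minima on both sides as B3LYP-D3(BJ)/def2-SVP gave them, the barrier in electronic energy above the separated molecules in the gas phase is 22.6 kcal/mol at B3LYP-D3(BJ)/def2-SVP, 23.2 kcal/mol at M06-2X/6-311+G(d,p), 21.5 kcal/mol at M06-2X/6-31G(d), 23.4 kcal/mol at ωB97X-D/def2-SVP and 23.4 kcal/mol at ωB97M-V/def2-TZVP.

Each shift is counted against the level that supplied the geometries, and two of the comparisons come with a shift of their own.

Going from B3LYP-D3(BJ)/def2-SVP to M06-2X/6-311+G(d,p)//B3LYP-D3(BJ)/def2-SVP, in electronic energy in the gas phase, moves the barrier, counted from the separated molecules, by 0.6 kcal/mol: the two values count as about the same.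

For the second method, going from B3LYP-D3(BJ)/def2-SVP to ωB97X-D/def2-SVP//B3LYP-D3(BJ)/def2-SVP, in electronic energy in the gas phase, moves the barrier, counted from the separated molecules, by 0.8 kcal/mol: the two values count as about the same.

What remains is the far end of the path, the bicyclic product `COC1=C[C@H]2O[C@@H]1O[C@H]2c1cccc(C(F)(F)F)c1`.

The step has a reaction energy of 9.0 kcal/mol between the minima at the two ends of the path, in electronic energy at ωB97M-V/def2-TZVP//B3LYP-D3(BJ)/def2-SVP in the gas phase.

The same path has a reaction energy of 17.3 kcal/mol between the minima at the two ends of the path, in electronic energy at B3LYP-D3(BJ)/def2-SVP in the gas phase.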